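Let us start with what the drawing shows in `C/[CH:4]=[CH:6]/[CH2:8][O:2]/[CH:1]=[CH:9]\C1CC1`. O2 links a methylene carbon, C8, to a vinylic carbon, C1. C8 is attached to the alkene C6 and C4, and C4 carries a methyl group. C1 is double-bonded to C9, and C9 carries a cyclopropyl ring of three carbons. Counting along the chain, C4, C6, C8, O2, C1 and C9 run in a row, and the two ends, C4 and C9, are both alkene carbons.

Now we draw the product, `C[C@H:4]([CH:6]=[CH2:8])[C@@H:9](C1CC1)[CH:1]=[O:2]`. C9-C4 forms, and O2-C8 breaks. C1-O2 rises to a double bond, which gives the aldehyde, and C8-C6 rises to a double bond, which gives the terminal vinyl group. C9-C1 drops to a single bond, and C6-C4 drops to a single bond. C4 and C9 both end up as stereocentres, one with the methyl group and one with the cyclopropyl group. At the saddle point the reacting atoms form a ring of six atoms, and the optimised structure has it as a chair.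

How high is the barrier for this reorganisation, and how does the number depend on the level at which we evaluate it? We fix our convention at this point: what follows is electronic energy at B3LYP-D3(BJ)/def2-SVP in the gas phase wherever nothing else is named, with each barrier counted from the reactant at its lowest located minimum. The geometry's own level yields a barrier in electronic energy above the reactant at its lowest located minimum at B3LYP-D3(BJ)/def2-SVP in the gas phase that comes to 25.9 kcal/mol. For the energy of the step, we write down a reaction energy in electronic energy between the separate, relaxed molecules of the two sides at B3LYP-D3(BJ)/def2-SVP in the gas phase that comes to -13.2 kcal/mol.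

What do we get when we keep these optimised structures and change only the level? We take the other basis set under the same functional name and find a barrier in electronic energy above the reactant at its lowest located minimum at B3LYP-D3(BJ)/6-31G(d)//B3LYP-D3(BJ)/def2-SVP in the gas phase that comes to 24.2 kcal/mol. Against the geometry's own level, in electronic energy in the gas phase, the change from B3LYP-D3(BJ)/def2-SVP to B3LYP-D3(BJ)/6-31G(d)//B3LYP-D3(BJ)/def2-SVP lowers the barrier, counted from the reactant at its lowest located minimum, by 1.7 kcal/mol.

What does the second family of levels say? Its entry with the same basis set name comes out as a barrier in electronic energy above the reactant at its lowest located minimum at M06-2X/6-31G(d)//B3LYP-D3(BJ)/def2-SVP in the gas phase that comes to 32.6 kcal/mol. Here, in electronic energy in the gas phase, the change from B3LYP-D3(BJ)/def2-SVP to M06-2X/6-31G(d)//B3LYP-D3(BJ)/def2-SVP raises the barrier, counted from the reactant at its lowest located minimum, by 6.7 kcal/mol. The remaining level has a barrier in electronic energy above the reactant at its lowest located minimum at M06-2X/6-311+G(d,p)//B3LYP-D3(BJ)/def2-SVP in the gas phase that comes to 31.6 kcal/mol. For this one, in electronic energy in the gas phase, the change from B3LYP-D3(BJ)/def2-SVP to M06-2X/6-311+G(d,p)//B3LYP-D3(BJ)/def2-SVP raises the barrier, counted from the reactant at its lowest located minimum, by 5.7 kcal/mol.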